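How high is the barrier of this one step, and where do the products lie?

The reaction as drawn is `[C:4]([O:5][C:9](=[O:1])N([C@H](C)[C@H]1CC[C@@H](c2ccnc3c2cc(cc3)F)CC1)c1nnc(-c2ccc(OC)cc2)o1)(C)([CH3:6])C>>c1cc(cc2c([C@H]3CC[C@H](CC3)[C@@H](C)N(c3oc(nn3)-c3ccc(OC)cc3)[C:9](=[O:5])[OH:1])ccnc12)F.[CH2:6]=[C:4](C)C`

This is a loss of isobutene from a tert-butyl carbamate.

What does the drawing demand? O1-H6 forms. O5-C4 and C6-H6 break. C9-O1 turns into a single bond, C9-O5 turns into a double bond, and C4-C6 becomes a double bond.

Which groups sit on these atoms? C9 is the carbonyl carbon, and it carries O1, O5 and a nitrogen. That nitrogen bears no hydrogen. It carries a five-membered ring with two nitrogens and an oxygen in it, and a carbon bearing a methyl group and a six-membered carbocycle. C4 carries O5, C6 and two methyl groups. The new bond joins H6, a hydrogen of the methyl carbon C6, to O1, the oxygen that does not carry C4.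

Before any energy can mean something, several things need to be known. How long are the three bonds at the transition state? How much bond order is left in the two that break, and how much has the third gained? And what of the carbon-oxygen and carbon-carbon bonds beside them?

Reference lengths are needed. The two bonds that break stand at an O5-C4 distance of 1.47 Å at the reactant end and a C6-H6 distance of 1.09 Å in the path's first minimum. Against what is the forming bond to be read? Against an O1-H6 distance of 0.98 Å at the product end of the path. The structure in question has O1-H6 of length 1.40 Å and O5-C4 at 2.21 Å and C6-H6 at 1.26 Å at the transition state.

Lengths alone leave the bonding open. Here GFN2-xTB gave the bond orders, of Wiberg's kind. How much remains of the two bonds that break? The computation shows a bond order of 0.18 for O5-C4 in the transition state and a bond order of 0.54 for C6-H6. And the new bond? It shows a bond order of 0.28 for O1-H6. The neighbouring bonds need the same check, and they show a bond order of 1.35 for C9-O1 and a bond order of 1.46 for C9-O5, with a bond order of 1.37 for C4-C6.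

What does this structure cost? A word on the energies: gas-phase electronic energy is meant, counted from the path's first minimum. The origin of the energies and coordinates is the neural network potential OrbMol v2. The potential imitates ωB97M-V with def2-TZVPD. Electronic energies were corrected by a small network trained on like steps at the potential's target DFT level. The step has a 41.6 kcal/mol barrier. A single starting conformer stands behind the barrier.

And the products? For them the computation gives a 13.3 kcal/mol reaction energy, between the two end minima, the products lying together as one complex. Electronic energies include no zero-point energy, while a hydrogen moves in this step.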